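What does it take to get from the left side of this reaction to the right side: `CN(C)C(=O)C(C)(C)[C@:6]1([Cl:1])[N:5]=[N:8]1>>CN(C)C(=O)C(C)(C)[C:6][Cl:1].[N:5]#[N:8]`?

Start with the left side and read what is drawn. The reactant holds a three-membered ring of one carbon and two nitrogens, and a double bond joins those nitrogens. The ring carbon is C6, and the nitrogens are N5 and N8. Besides its two ring bonds, C6 carries a chlorine, Cl1, and a carbon neighbour. That neighbour bears two methyl groups and the dimethylamide group. Now the right side. C6 still holds Cl1 and the same neighbour, and N5 and N8 have left as a separate molecule of dinitrogen. So two bonds break, C6-N5 and C6-N8, and the drawing shows no bond that forms.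

The step drawn here, read from left to right, is a loss of dinitrogen from a diazirine to a carbene.

The drawing leaves several things open. How long are the two carbon-nitrogen bonds at the saddle point? Where does that point lie between the two ends of the path, and how high is it?

Take the distances. The ring starts with a C6-N5 distance of 1.45 Å at the reactant end of the path and a C6-N8 distance of 1.45 Å. The optimised structure then has C6-N5 at 1.77 Å and C6-N8 at 2.08 Å at the transition state.

Distances alone give no scale for a bond's progress, and bond orders supply one. The charges are IAO charges and the bond orders are of Wiberg's kind, in the IAO basis, at B3LYP-D3(BJ)/def2-SVP. How far has each breaking bond come? In the calculation, the bond order of C6-N8 at the transition state, 0.49, is smaller than that of C6-N5, 0.63. As for progress, C6-N5 has made 35% of its change in bond order at the transition state, and C6-N8 has made 49% of its change in bond order.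

What about the two bonds that stay in place? The same structure has a bond order of 2.39 for N5-N8 and a bond order of 1.15 for C6-Cl1.

Does charge move at the ring carbon? The path starts with C6 with a charge of 0.14 e at the reactant end of the path and reaches C6 with a charge of -0.08 e at the transition state.

Where does this structure stand on the path? The saddle point is central, and along the path the bonds change in one stage.

Now for the height of the climb. Barriers are counted from the reactant at its lowest located minimum; unless something else is named they are given in electronic energy, in the gas phase, at ωB97M-V/def2-TZVP//B3LYP-D3(BJ)/def2-SVP. The calculation gives a barrier of 36.6 kcal/mol above the reactant at its lowest located minimum, in electronic energy at ωB97M-V/def2-TZVP//B3LYP-D3(BJ)/def2-SVP in the gas phase.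

Does a surrounding medium alter that picture? Computed with a continuum, going from the gas phase to a conductor-like polarizable continuum model of acetonitrile at B3LYP-D3(BJ)/def2-SVP, in electronic energy, moves the barrier, counted from the reactant at its lowest located minimum, by 0.6 kcal/mol, which counts as about the same.

Where does the step end? The two products lie at a 6.2 kcal/mol reaction energy between the separate, relaxed molecules of the two sides, in electronic energy at ωB97M-V/def2-TZVP//B3LYP-D3(BJ)/def2-SVP in the gas phase.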